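`N#Cc1ccc([C:2]2=[C:7](C#N)[C@@H:3]3O[C@H:8]2[CH:6]=[CH:4]3)cc1`

Note to self, start with the drawing: a para-cyanophenyl ring sits on C2, a cyano group sits on C7, and C2 and C7 share a double bond. The whole step as drawn: `N#Cc1ccc([C:2]2=[C:7](C#N)[C@@H:3]3O[C@H:8]2[CH:6]=[CH:4]3)cc1>>N#Cc1ccc([C:2]#[C:7]C#N)cc1.o1[cH:8][cH:6][cH:4][cH:3]1`. The step drawn here, read from left to right, is a retro-Diels-Alder loss of an alkyne from a 7-oxanorbornadiene to a furan. The left side is one bicyclic molecule, a six-carbon ring with a single oxygen atom bridging across it. Beside the substituted alkene carbons stand the two bridgehead carbons, with C3 bonded to C7 and C8 bonded to C2. Each bridgehead carries one hydrogen and the bridging oxygen, and each is drawn as a stereocentre. C6 and C4 complete the carbon ring and share another double bond, with one hydrogen on each. The right side has two molecules. One is an open-chain alkyne with the aryl ring at one end of its triple bond and a cyano group at the other. The other is furan, a five-membered ring of four carbons and one oxygen, with a hydrogen on every carbon and C3 and C8 as the two carbons bonded to oxygen. Neither product has a stereocentre. Going across, C8-C2 breaks and C3-C7 breaks, and no bond joins atoms that were apart on the left. C7-C2 rises to a triple bond. C8-C6 and C4-C3 each rise to a double bond, and C6-C4 drops to a single bond. Both cyano groups of the reactant end up in the alkyne, and the furan carries none. Each reaction energy is the difference between the separate, relaxed molecules of the two sides: what the product side has, less what the reactant side has; throughout this class one molecule becomes two; the level is B3LYP-D3(BJ)/def2-SVP in the gas phase, for geometries and harmonic frequencies too. The correction of this step is -3.1 kcal/mol: its reaction energy is 14.3 kcal/mol in electronic energy and 11.2 kcal/mol with zero-point energy. Every vibration keeps some energy even at absolute zero, its zero-point energy; two molecules made from one have fewer vibrations together than the one had. Over all 8,144 computed steps in which one molecule becomes two, whatever their class, none larger than 24 non-hydrogen atoms, the median correction is -3.8 kcal/mol, four in five from -5.0 kcal/mol to -2.4 kcal/mol; for a step whose class is not counted, that gives: electronic reaction energy less 3.8 kcal/mol, margin 1.4 kcal/mol. Counting this class alone, 242 steps give a median correction of -3.8 kcal/mol, four in five between -4.4 kcal/mol and -3.0 kcal/mol; this step lies inside that range. The finer rule puts the reaction energy with zero-point energy of a further step of the class at its electronic reaction energy less 3.8 kcal/mol, margin 0.8 kcal/mol, that range's farthest reach from its median; the margins told here describe the correction's spread, not the reaction energy's accuracy. The coarser rule, worked on this step, gives 10.5 kcal/mol where the calculation has 11.2 kcal/mol: 0.7 kcal/mol apart, inside the coarser rule's margin of 1.4 kcal/mol. With the class known, 14.3 kcal/mol less 3.8 kcal/mol comes to 10.5 kcal/mol, which leaves 0.7 kcal/mol to the computed 11.2 kcal/mol, inside the class's margin of 0.8 kcal/mol; here the two rules come equally near.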